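`CC(C)(C)[C@@H:7]1[CH2:10][C@H:2]2[CH:8]=[CH:6][C@@H:5]1[CH:11]=[CH:9]2`

You start at C7, which carries a tert-butyl group and is one of the four carbons whose bonds break in the reaction as drawn: `CC(C)(C)[C@@H:7]1[CH2:10][C@H:2]2[CH:8]=[CH:6][C@@H:5]1[CH:11]=[CH:9]2>>CC(C)(C)[CH:7]=[CH2:10].[cH:2]1[cH:8][cH:6][cH:5][cH:11][cH:9]1`. As drawn, from left to right, this step is a retro-Diels-Alder loss of an alkene from a bicyclooctadiene to an arene. What is the reactant? It is a bicyclic hydrocarbon with two bridgehead carbons, C2 and C5, each bearing one hydrogen. Three bridges run between them. In the first, C8 and C6 share a double bond; in the second, C11 and C9 share one; the third is the saturated pair C10 and C7. What sits on that third bridge? C10 is a methylene group bonded to C2, and C7 holds one hydrogen beside its tert-butyl group and is bonded to C5. What do you find on the product side? The six carbons C2, C8, C6, C5, C11 and C9 make up benzene, each with one hydrogen. C7 and C10 make up a separate alkene, with a methylene end at C10 and its one substituent at C7. Which bonds are gone? C2-C10 and C5-C7 break. What is new? C7-C10 rises to a double bond, and C2-C8, C2-C9, C6-C5 and C5-C11 gain double-bond character. All energies are electronic energies in the gas phase; each reaction energy is taken between the separate, relaxed molecules of the two sides; the geometries come from B3LYP-D3(BJ)/def2-SVP and stay the same at both levels. From B3LYP/def2-SVP to B3LYP-D3(BJ)/def2-SVP this step's reaction energy goes from -19.3 kcal/mol to -8.4 kcal/mol; that is a shift of +10.9 kcal/mol. Among the 149 steps counted for this class, the same change of level shifts the reaction energy by +8.0 kcal/mol in the median, by +7.2 kcal/mol to +9.4 kcal/mol in eight of ten; this step, one of those counted, lies over that span. Given a further step of the class, add 8.0 kcal/mol to the value at B3LYP/def2-SVP, and the result estimates that step's reaction energy at B3LYP-D3(BJ)/def2-SVP, give or take 1.4 kcal/mol (how far that span reaches from its median); the margin tells how well the one level can stand in for the other in this class, not how accurate either is. For this step the rule yields -19.3 kcal/mol plus 8.0 kcal/mol, that is -11.3 kcal/mol; at B3LYP-D3(BJ)/def2-SVP the calculation gives -8.4 kcal/mol; the difference, 2.9 kcal/mol, is outside the margin.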